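`CO[C@H:8]1[CH:4]=[C:2](Br)[C:7]1=O>>CO/[CH:8]=[CH:4]/[C:2](Br)=[C:7]=O`

`CO[C@H:8]1[CH:4]=[C:2](C(=O)N(C)C)[C:7]1=O>>CO/[CH:8]=[CH:4]/[C:2](C(=O)N(C)C)=[C:7]=O`

The two reactions shown share their class: either one, taken from left to right as drawn, is an electrocyclic ring opening of a cyclobutenone to a vinylketene.

The bromo member and the dimethylcarbamoyl member share the same reacting carbons, C2, C4, C7 and C8, with a methoxy group on C8 and a carbonyl oxygen on C7. On the left-hand side of each reaction stands a cyclobutenone: a four-membered carbon ring closed by C7-C8, with C2-C4 drawn as its double bond and C7 as its ketone carbon. On the right-hand side of each stands an open-chain vinylketene, its carbons in the sequence C8, C4, C2, C7. The bond changes are common to both members. C7-C8 breaks, and C2-C4 drops to a single bond. C4-C8 rises to a double bond, the vinyl part of the product. C7-C2 rises to a double bond, the ketene part, which ends in the oxygen on C7. The one group that is changed stands on C2: a bromine atom in the bromo member, and a dimethylcarbamoyl group, bound through its carbonyl carbon, in the dimethylcarbamoyl member. On both sides of each reaction this group sits directly on C2, an atom whose bonds change.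

Either member's reaction energy is a difference between the reactant and the product, each at its lowest located minimum: right-hand side less left-hand side; the four reaction energies are electronic energies, computed for the gas phase; a difference of 1.0 kcal/mol or less is too close to call; above that, the lower reaction energy is the more negative or less positive one; at neither level is a structure relaxed again: reactants and products stand as optimised at B3LYP-D3(BJ)/def2-SVP.

At B3LYP-D3(BJ)/def2-SVP the bromo member shows a reaction energy of -3.9 kcal/mol, the dimethylcarbamoyl member one of -8.3 kcal/mol; the difference comes to 4.4 kcal/mol, and the lower value belongs to the dimethylcarbamoyl member.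

The bromo member has a reaction energy of -0.2 kcal/mol at ωB97M-V/def2-TZVP, the dimethylcarbamoyl member one of -5.4 kcal/mol; the two differ by 5.2 kcal/mol, with the dimethylcarbamoyl member the lower.

Run the dimethylcarbamoyl member's reaction forwards and the bromo member's backwards, on paper: the energy of that exchange is the dimethylcarbamoyl member's reaction energy less the bromo member's.

From B3LYP-D3(BJ)/def2-SVP to ωB97M-V/def2-TZVP, +3.7 kcal/mol is the shift of the bromo member's reaction energy and +2.9 kcal/mol that of the dimethylcarbamoyl member's: the difference goes from -4.4 kcal/mol to -5.2 kcal/mol, a change of 0.8 kcal/mol.

The count for this class covers 350 pairs built from 307 reactions: the median shift of a reaction energy is 2.2 kcal/mol in size, the median change of a difference 0.8 kcal/mol; eight in ten differences change by 1.4 kcal/mol or less; a lower member can be named at B3LYP-D3(BJ)/def2-SVP in 259 pairs: at ωB97M-V/def2-TZVP the same member is lower in 214, the other in none, and the call is too close in 45; this pair was itself counted for the class.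

Looking ahead to the next pair of this class, the difference at B3LYP-D3(BJ)/def2-SVP is kept as the estimate at ωB97M-V/def2-TZVP, with 1.4 kcal/mol either way covering eight cases out of ten; the ranking is kept in 214 of 259 ranked pairs; one reaction energy alone shifts by 2.2 kcal/mol in the median, at least double the 0.8 kcal/mol of a difference; the counts compare one setting with the other and give no verdict on either level.

This pair's own difference changes by 0.8 kcal/mol between the two settings, within the rule's 1.4 kcal/mol; the ranking is the same both times: the dimethylcarbamoyl member lies lower at B3LYP-D3(BJ)/def2-SVP and at ωB97M-V/def2-TZVP.

How often such an estimate holds was counted on some computed cases of the class; for further cases it may hold less often.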